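`CO[C:3]1=[CH:1]C[CH:6]=[CH:9]1.N#C[C:5]#[CH:2]`

Start with the bonds, class. Two new bonds have to be made: C1-C5 forms and C6-C2 forms. Nothing on the list is broken outright. Look at the two molecules: `CO[C:3]1=[CH:1]C[CH:6]=[CH:9]1` is a five-membered ring that carries a methoxy group on C3, and `N#C[C:5]#[CH:2]` is an alkyne with a cyano group on C5. Within the ring, C1-C3 drops to a single bond, C9-C6 drops to a single bond, and C3-C9 rises to a double bond. In the alkyne, the triple bond C5-C2 drops to a double bond. At the saddle point the reacting atoms form a ring of six atoms, and what comes out is the bicycle `COC1=C[C@@H]2C=C(C#N)[C@H]1C2`.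

Now you ask: how high is the barrier? Before any figure, you need to know what is being counted. Here is the convention: barriers are counted from the separated molecules; unless something else is named they are given in electronic energy, in the gas phase, at ωB97M-V/def2-TZVP//B3LYP-D3(BJ)/def2-SVP.

With that settled, the climb to the saddle point comes out as a 16.2 kcal/mol barrier in electronic energy above the separated molecules at ωB97M-V/def2-TZVP//B3LYP-D3(BJ)/def2-SVP in the gas phase.

Is that the only figure you can quote for this saddle point? You can quote several, so let us walk through the kinds of energy. Zero-point energy is the vibrational energy that a molecule keeps even in its lowest vibrational state. With it included, you have a 17.5 kcal/mol barrier in electronic energy with zero-point energy above the separated molecules at ωB97M-V/def2-TZVP//B3LYP-D3(BJ)/def2-SVP in the gas phase. What about enthalpy? There the calculation gives a 16.8 kcal/mol barrier in enthalpy above the separated molecules at ωB97M-V/def2-TZVP//B3LYP-D3(BJ)/def2-SVP in the gas phase. Next in line is the free energy, and here going from electronic energy to free energy (harmonic, 1 atm) at B3LYP-D3(BJ)/def2-SVP in the gas phase raises the barrier, counted from the separated molecules, by 12.4 kcal/mol. What does the treatment of the low modes do? The computed value is a 29.0 kcal/mol barrier in free energy (low modes after Grimme, 1 atm) above the separated molecules at ωB97M-V/def2-TZVP//B3LYP-D3(BJ)/def2-SVP in the gas phase. And the other standard state? With the same treatment of the low modes you find a 27.1 kcal/mol barrier in free energy (low modes after Grimme, 1 M) above the separated molecules at ωB97M-V/def2-TZVP//B3LYP-D3(BJ)/def2-SVP in the gas phase.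

Now hold the geometries fixed and vary the level of theory. What does each one say? Side by side, keeping the structures of the saddle point and of the minima on both sides as B3LYP-D3(BJ)/def2-SVP gave them, the barrier in electronic energy above the separated molecules in the gas phase is 10.0 kcal/mol at B3LYP-D3(BJ)/def2-SVP, 16.2 kcal/mol at M06-2X/def2-TZVP, 9.6 kcal/mol at PBE0-D3(BJ)/def2-TZVP, 16.1 kcal/mol at ωB97X-D/6-311+G(d,p) and 16.2 kcal/mol at ωB97M-V/def2-TZVP. You can also read each against the level that made the geometry. For one of them, in electronic energy in the gas phase, the change from B3LYP-D3(BJ)/def2-SVP to M06-2X/def2-TZVP//B3LYP-D3(BJ)/def2-SVP raises the barrier, counted from the separated molecules, by 6.2 kcal/mol. For the next, in electronic energy in the gas phase, the change from B3LYP-D3(BJ)/def2-SVP to ωB97X-D/6-311+G(d,p)//B3LYP-D3(BJ)/def2-SVP raises the barrier, counted from the separated molecules, by 6.1 kcal/mol. And for the remaining one, in electronic energy in the gas phase, the change from B3LYP-D3(BJ)/def2-SVP to PBE0-D3(BJ)/def2-TZVP//B3LYP-D3(BJ)/def2-SVP moves the barrier, counted from the separated molecules, by 0.4 kcal/mol, which counts as about the same.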